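The bonds to be made and changed are read off the labelled atoms of `C[c:5]1[cH:3][cH:8]c(=O)o[cH:7]1.CC(C)(C)[C:4]#[CH:9]>>CC(C)(C)[C:4]1=[CH:9][C@@H:8]2C(=O)O[C@H:7]1[C:5](C)=[CH:3]2`. As drawn, from left to right, this step is a Diels-Alder reaction of a 2-pyrone with an alkyne. The pyrone `C[c:5]1[cH:3][cH:8]c(=O)o[cH:7]1` is a six-membered ring of five carbon atoms and one oxygen atom. From the ring oxygen, the ring runs through C7, C5, C3, C8 and the carbonyl carbon, which is bonded to the ring oxygen. As drawn, the diene consists of C7, C5, C3 and C8: C5-C7 and C8-C3 are its two double bonds, and C3-C5 is the single bond between them. C7, C3 and C8 each bear one hydrogen, and C5 bears a methyl group. The diene termini are C7, bonded to the ring oxygen, and C8, bonded to the carbonyl carbon. The alkyne `[CH:9]#[C:4]C(C)(C)C` has the triple bond C9-C4: C9 is the terminal carbon and bears one hydrogen, and C4 bears a tert-butyl group. Two bonds form. C8-C9 joins the hydrogen-bearing alkyne carbon to the diene terminus at the carbonyl carbon, and C7-C4 joins the carbon with the tert-butyl group to the terminus at the ring oxygen. C3-C5 rises to a double bond, while C8-C3 and C5-C7 each drop to a single bond, and C9-C4 drops to a double bond. The product `C[C:5]1=[CH:3][C@@H:8]2[CH:9]=[C:4](C(C)(C)C)[C@H:7]1OC2=O` is a bridged bicycle. C7 and C8 are its bridgehead carbons, each bearing one hydrogen and drawn as a stereocentre, and three bridges link them: C4 and C9, C5 and C3, and the ester link of the carbonyl carbon and the ring oxygen. Counted from the separated molecules; in this class two molecules meet at the saddle point; all at B3LYP-D3(BJ)/def2-SVP in the gas phase, the geometries and harmonic frequencies too. The energy that vibrations keep at absolute zero, the zero-point energy, differs between starting point and saddle point: that difference is added. 19.7 kcal/mol in electronic energy, 20.5 kcal/mol with zero-point energy: a correction of +0.8 kcal/mol. Over 157 counted reactions of the class: a median of +0.7 kcal/mol, +0.5 kcal/mol to +1.0 kcal/mol for four in five. For a further reaction of the class: its electronic barrier plus 0.7 kcal/mol, margin 0.3 kcal/mol: enough in at least four of five counted reactions. For this reaction the sum is 20.4 kcal/mol, the computed barrier 20.5 kcal/mol: a gap of 0.1 kcal/mol, inside the margin.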